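Let us start with what is drawn. The diene `[CH2:5]=[C:8](C)/[CH:6]=[CH:4]/Cl` carries a methyl group on the inner carbon C8 and a chlorine on the terminal carbon C4; the other terminus, C5, is a plain methylene end. The partner `[CH2:7]=[CH2:3]` bears nothing but hydrogens. C5-C7 forms and C4-C3 forms, so a six-membered carbocycle closes, `CC1=C[C@@H](Cl)CCC1`, with the chlorine next to the ring alkene.

How high is the climb? The forecaster reasoned that an alkene with no substituents would give no electronic push from either side. It thought that the methyl group would help the diene somewhat, and that the chlorine would take that help away again. It expected the barrier to lie close to that of a simple diene with the same partner, perhaps slightly above. For the reaction energy, the forecaster argued that trading two pi bonds for two sigma bonds should release much energy, and that the substituted ring alkene would add a bit.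

Now we need a convention: energies are given in electronic energy at ωB97M-V/def2-TZVP//B3LYP-D3(BJ)/def2-SVP in the gas phase, unless something else is named, and a barrier is counted from the separated molecules. For the saddle point we then write on the board a barrier in electronic energy above the separated molecules at ωB97M-V/def2-TZVP//B3LYP-D3(BJ)/def2-SVP in the gas phase that comes to 22.5 kcal/mol. The blind forecast of 26.0 kcal/mol for the barrier in electronic energy above the separated molecules at ωB97M-V/def2-TZVP//B3LYP-D3(BJ)/def2-SVP in the gas phase was 3.5 kcal/mol too high. Across the whole step the calculation finds a -50.5 kcal/mol reaction energy in electronic energy between the separate, relaxed molecules of the two sides at ωB97M-V/def2-TZVP//B3LYP-D3(BJ)/def2-SVP in the gas phase. On that side of the ledger, the blind forecast of -40.0 kcal/mol for the reaction energy in electronic energy between the separate, relaxed molecules of the two sides at ωB97M-V/def2-TZVP//B3LYP-D3(BJ)/def2-SVP in the gas phase was 10.5 kcal/mol too high.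

The same saddle point carries other numbers once we change the kind of energy. With vibrations in their ground state, going from electronic energy to electronic energy with zero-point energy at B3LYP-D3(BJ)/def2-SVP in the gas phase raises the barrier, counted from the separated molecules, by 1.8 kcal/mol. One rung on, going from electronic energy to enthalpy at B3LYP-D3(BJ)/def2-SVP in the gas phase moves the barrier, counted from the separated molecules, by 0.8 kcal/mol, which counts as about the same. Then comes the step that matters to us at the board: going from electronic energy to free energy (harmonic, 1 atm) at B3LYP-D3(BJ)/def2-SVP in the gas phase raises the barrier, counted from the separated molecules, by 12.7 kcal/mol. With the standard state changed, we have a barrier in free energy (harmonic, 1 M) above the separated molecules at ωB97M-V/def2-TZVP//B3LYP-D3(BJ)/def2-SVP in the gas phase that comes to 33.3 kcal/mol. The treatment after Grimme lets each vibration's entropy lie between that of a harmonic oscillator and that of a free rotor, closer to the rotor the softer the vibration, while zero-point energy and enthalpy stay harmonic. Treated that way, the climb comes out as a barrier in free energy (low modes after Grimme, 1 M) above the separated molecules at ωB97M-V/def2-TZVP//B3LYP-D3(BJ)/def2-SVP in the gas phase that comes to 33.6 kcal/mol.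

Last, the starting point of the count. From the complex we get a barrier in electronic energy above the complex of the two partners at ωB97M-V/def2-TZVP//B3LYP-D3(BJ)/def2-SVP in the gas phase that comes to 22.8 kcal/mol. At the level of the geometries, the barrier in electronic energy at B3LYP-D3(BJ)/def2-SVP in the gas phase counted from the complex of the two partners and that counted from the separated molecules lie 0.9 kcal/mol apart, which counts as about the same. Keep basis-set superposition in mind: with a double-zeta basis, partners that sit close use each other's basis functions, so the complex and the saddle point both come out a few kcal/mol too low relative to the separated molecules.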